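Which bonds have to be made and broken on the way across `C[C@H:2]1[CH2:7][C:4](c2ccc(C(F)(F)F)cc2)=[N:9]1>>C/[CH:2]=[N:9]/[C:4](c1ccc(C(F)(F)F)cc1)=[CH2:7]`?

As drawn, from left to right, this step is a four-electron ring opening of a 1-azetine.

One bond breaks: C7-C2, a single bond of the ring. No bond forms between atoms that are unbonded in the reactant. The other three changes are changes of order between atoms that stay joined. C7-C4 rises to a double bond. N9-C2 rises to a double bond. C4-N9 drops to a single bond.

What is the molecule on the left? `C[C@H:2]1[CH2:7][C:4](c2ccc(C(F)(F)F)cc2)=[N:9]1` is a four-membered ring of three carbons and one nitrogen, closed by C2, C7, C4 and N9. Its ring holds one double bond, C4-N9. N9 is joined to C2 by a single bond, and C7 is a methylene group lying between C2 and C4.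

What is the molecule on the right? `[CH2:7]=[C:4](/[N:9]=[CH:2]/C)c1ccc(C(F)(F)F)cc1` is an open chain that runs C2, N9, C4, C7, with a double bond at each end and the single bond C4-N9 between them. The breaking of the ring bond places C2 and C7 at opposite ends of this chain, so C7 is now a methylene end. The double bond N9-C2 is drawn with the methyl group on C2 and the atom C4 on opposite sides. No atom enters or leaves, and the two molecules are isomers.

What do the reacting atoms bear? C2 carries a methyl group and one hydrogen, and it is a stereocentre in the reactant as drawn. C7 carries two hydrogens on both sides of the reaction. C4 carries a phenyl ring, and that ring has a trifluoromethyl group at its para position. N9 carries no group at all, only its two ring neighbours in the reactant and its two chain neighbours in the product. The bonds to the methyl group and to the phenyl ring stand unchanged on both sides, and no hydrogen moves.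

How far has the breaking of C7-C2 come where the path crosses its saddle point, and where does that place this step among its like?

Counted from the minimum at the reactant end of the path, the energies are electronic, at B3LYP-D3(BJ)/def2-SVP in the gas phase; how far a bond has come is measured by the share made of its change in Wiberg bond order from end to end of the path. 32.0 kcal/mol up to the saddle point, -5.0 kcal/mol from end to end of the path. The saddle point has C7-C2 at 2.12 Å (bond order 0.57).

There the breaking bond has come 45% of its way; in its class, 284 steps computed alike, the median is 46% and eight of ten lie between 44% and 50%: this step lies at the lower edge of that span, within a point of its end. Halved at the median of their reaction energies, -6.2 kcal/mol, these steps show a median of 45% at the saddle points of the more downhill half and of 47% in the other half: in this class the bonds have come less far at the saddle points of the more downhill steps; this step is of the less downhill half. Three classes, computed alike and ordered by their median reaction energies, each with that median and, behind it, the median of how far the bonds have come at its saddle points: a 1,3-dipolar cycloaddition of a nitrile ylide to an alkene, 166 steps: -61.9 kcal/mol, 23%; a [2+2] cycloaddition of a ketene with a carbonyl compound to a beta-lactone, 342 steps: -30.7 kcal/mol, 34%; this step's class, 284 steps: -6.2 kcal/mol, 46%. On a next step of this step's class allow for 4 points to either side of the class's median: eight of ten or more of its steps lie within that; less far the more downhill that next step is. At the more reliable ωB97M-V/def2-TZVP the median reaction energy for the 1,3-dipolar cycloaddition of a nitrile ylide to an alkene would be about -70 kcal/mol in place of -61.9 kcal/mol.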